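Let us start with what you can read off the drawing of `OC[C:3]#[C:8][C@H:2]1C[NH:6]1`. C2 is a carbon of a three-membered ring that also holds the nitrogen N6 and a methylene group. C2 carries the hydrogen H2 and is joined directly to the alkyne carbon C8. The other alkyne carbon, C3, bears a hydroxymethyl group. Now look at the product, `OC[C-:3]=[CH:8][C+:2]1C[NH:6]1`. H2 has moved over to the neighbouring carbon. C2-H2 breaks and C8-H2 forms. The triple bond C3-C8 drops to a double bond, C3 is drawn with a negative charge and C2 with a positive one. The three reacting atoms, C2, H2 and C8, form a ring of three atoms at the transition state.

What would you expect from these structures alone? A forecaster who saw no number reasoned that a hydrogen bridging two adjacent carbons at an acute angle should be costly. It reasoned that the alkyne would have to turn into a planar carbon centre in the same motion, which should add to the cost. The forecaster thought that the lone pair on N6 would ease the emptying of C2 somewhat. The forecaster judged that the charge-separated product should lie high, and it expected a transition state that looks like the product. The forecaster argued that both bond changes are one motion of a single bridging atom, so it expected them to change together. It also expected one continuous stage through a single transition state.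

Now walk along the path with me. Two conventions come up front. On the energies, barriers are counted from the minimum at the reactant end of the path; unless something else is named they are given in electronic energy, in the gas phase, at B3LYP-D3(BJ)/def2-SVP. On the bonding, the bond orders are of Wiberg's kind, in the IAO basis and the charges are IAO charges.

Where does H2 stand near the start of the stretch? Keep your eye on its distances to the two carbons: 6% into the stretch of the path in which the bonds change, the electronic energy at B3LYP-D3(BJ)/def2-SVP in the gas phase stands at 37.2 kcal/mol above the minimum at the reactant end of the path; C8-H2 is 1.76 Å long (bond order 0.03), C2-H2 is 1.12 Å long (0.83).

How high is the top? The calculation gives a 77.1 kcal/mol barrier in electronic energy above the minimum at the reactant end of the path at B3LYP-D3(BJ)/def2-SVP in the gas phase. On the same geometries the calculation also gives an 83.0 kcal/mol barrier in electronic energy above the minimum at the reactant end of the path at ωB97M-V/def2-TZVP//B3LYP-D3(BJ)/def2-SVP in the gas phase. On the height of the climb, the blind forecast of 58.0 kcal/mol for the barrier in electronic energy above the minimum at the reactant end of the path at B3LYP-D3(BJ)/def2-SVP in the gas phase came out 19.1 kcal/mol too low.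

Where on the path is that top? According to the calculation, the transition state lies at 48% of the stretch of the path in which the bonds change. On its character, the blind forecast that the transition state would be late holds: judged by how far the bond changes have come, the transition state is late.

Next, go beyond the top and ask once more which carbon holds H2. The calculation places the atoms like this: 74% into the stretch of the path in which the bonds change, the electronic energy at B3LYP-D3(BJ)/def2-SVP in the gas phase stands at 70.7 kcal/mol above the minimum at the reactant end of the path; C8-H2 is 1.13 Å long (bond order 0.78), C2-H2 is 1.89 Å long (0.08).

How does the path run as a whole? On its shape, the blind forecast that the path would run in one stage holds: the path has a single stage.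

One question is left, and it concerns the sequence of the two bonds to H2. For the bond to C2, C2-H2 reaches half of its change at 37% of the stretch of the path in which the bonds change. For the bond to C8, C8-H2 reaches half of its change at 42% of that stretch. On the sequence, the blind forecast that the two bonds would change together along the path is left without a verdict here.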